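In the step `n12c(S(=O)(=O)n3cc(/C(C)=N/N/C(N)=N\[H])c4ccccc43)[c:8]([Cl:9])nc2scc1.C1CCC[NH:4]1>>n1(cc(/C(C)=N/N/C(N)=N\[H])c2c1cccc2)S(=O)(=O)c1n2c(n[c:8]1[NH+:4]1CCCC1)scc2.[Cl-:9]`, how long are the bonds to C8 at the saddle, and what is the barrier?

In kind, the step is an attack of a neutral amine on a heteroaryl carbon that carries chlorine.

Read off the drawing, two bonds change: C8-N4 forms and C8-Cl9 breaks. The substrate brings C8, which bears Cl9 and stands in a ring between a ring nitrogen and the ring carbon that carries the sulfonyl group. The pyrrolidine brings N4, a ring nitrogen with one hydrogen and two carbon neighbours. In the product N4 keeps that hydrogen, has three bonds to carbon and carries a positive formal charge, while Cl9 stands alone as chloride.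

Two questions are open at C8. How close is N4 at the saddle, and how long is the bond to Cl9 there compared with the reactant? In the reactant the computation returns a C8-Cl9 separation of 1.71 Å in the path's first minimum. The saddle point shows C8-N4 at 1.81 Å and C8-Cl9 at 1.78 Å at the transition state. In the product the optimised structure shows C8-N4 at 1.46 Å at the product end of the path.

Turning from lengths to bonding, GFN2-xTB gave the Wiberg bond orders and the charges. How much bonding does C8 share with N4 and with Cl9 in the transition structure? The computed structure shows a bond order of 0.49 for C8-N4 in the transition state and a bond order of 0.92 for C8-Cl9.

Which partner gives electrons to the other? The pyrrolidine has given up charge at the transition state, and the substrate has taken up charge at the saddle point.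

What remains is the energy of the step. The origin of the geometries and energies is OrbMol v2, a neural network potential. For the energies, barriers count from the complex of both partners, in gas-phase free energy (298 K and 1 atm, low modes treated after Grimme), unless noted. The computation yields a 25.6 kcal/mol barrier for this step. And where does the step come out? It comes with a 13.3 kcal/mol reaction energy, between the path's two minima, with the products still together as an ion pair. The path began from a single starting conformer. The potential was trained to match ωB97M-V/def2-TZVPD. To agree with DFT on like steps, the energy of the saddle point was lowered by three tenths of a kcal/mol.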